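The drawn reaction, `Fc1c(F)c(F)c([C:5]#[C:3][CH2:6][O:9][CH:8]=[CH2:4])c(F)c1F>>Fc1c(F)c(F)c([C:5]([CH2:4][CH:8]=[O:9])=[C:3]=[CH2:6])c(F)c1F`, puts a pentafluorophenyl ring on C5, at one end of the alkyne. The other alkyne carbon, C3, carries the methylene carbon C6, and C6 carries the oxygen O9. On O9 sits a vinyl group, with C8 bonded to the oxygen and C4 as its methylene end.

Which bonds change as drawn? C4-C5 forms, joining the vinyl end to the carbon that bears the ring, and O9-C6 breaks. C8-O9 rises to a double bond, C4-C8 drops to a single bond, and C6-C3 rises to a double bond. C3-C5 is drawn triple on the left and double on the right.

As drawn, from left to right, this step is a propargyl Claisen-type [3,3]-sigmatropic rearrangement to an allene.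

What shape does the saddle point take? There the reacting atoms C4, C5, C3, C6, O9 and C8 form a ring of six atoms. The saddle point and the minima on both sides were optimised at B3LYP-D3(BJ)/def2-SVP, and every other level here is a single point on those geometries.

How high is the barrier at the level of the optimisation? Energies are given in electronic energy at B3LYP-D3(BJ)/def2-SVP in the gas phase and a barrier is counted from the reactant at its lowest located minimum, unless something else is named. The calculation finds a barrier that comes to 28.9 kcal/mol above the reactant at its lowest located minimum, in electronic energy at B3LYP-D3(BJ)/def2-SVP in the gas phase.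

Where does the product lie? For this step the computed result is a reaction energy of -21.3 kcal/mol between the reactant and the product, each at its lowest located minimum, in electronic energy at B3LYP-D3(BJ)/def2-SVP in the gas phase.

What do the single points say, taking B3LYP/6-31G(d) next? On those geometries the calculation arrives at a barrier that comes to 30.2 kcal/mol above the reactant at its lowest located minimum, in electronic energy at B3LYP/6-31G(d)//B3LYP-D3(BJ)/def2-SVP in the gas phase. For the product the same geometries yield a reaction energy of -18.6 kcal/mol between the reactant and the product, each at its lowest located minimum, in electronic energy at B3LYP/6-31G(d)//B3LYP-D3(BJ)/def2-SVP in the gas phase.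

How far apart are those two barriers? From B3LYP-D3(BJ)/def2-SVP to B3LYP/6-31G(d)//B3LYP-D3(BJ)/def2-SVP the barrier, counted from the reactant at its lowest located minimum, rises by 1.3 kcal/mol; both barriers are in electronic energy in the gas phase.

What of the remaining level, M06-2X/6-31G(d)? On the same geometries the next single points bring a barrier that comes to 33.7 kcal/mol above the reactant at its lowest located minimum, in electronic energy at M06-2X/6-31G(d)//B3LYP-D3(BJ)/def2-SVP in the gas phase. The product, in turn, stands at a reaction energy of -19.0 kcal/mol between the reactant and the product, each at its lowest located minimum, in electronic energy at M06-2X/6-31G(d)//B3LYP-D3(BJ)/def2-SVP in the gas phase.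

And the distance from the barrier at the level of the optimisation? From B3LYP-D3(BJ)/def2-SVP to M06-2X/6-31G(d)//B3LYP-D3(BJ)/def2-SVP the barrier, counted from the reactant at its lowest located minimum, rises by 4.8 kcal/mol; both barriers are in electronic energy in the gas phase.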